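Step to work through: `C[SiH:5](C)[O:1]/[CH:7]=[CH:3]\[CH:6]=[N:2]\C1CC1>>C[SiH:5](C)[N:2](C1CC1)/[CH:6]=[CH:3]\[CH:7]=[O:1]`.

On sight of these structures, the forecaster thought that Si5 would pass from O1 to N2 through a single concerted transition state, with the carbon chain relaying the electrons.

As drawn, from left to right, this step is a 1,5-shift of a silyl group from oxygen to nitrogen.

Reading the drawing, O1 carries Si5, and Si5 also bears two methyl groups and one hydrogen. O1 is joined to C7, C7 is double-bonded to C3, C3 is joined to C6, and C6 is double-bonded to N2, which carries the cyclopropyl group. On the right-hand side, N2 carries both Si5 and the cyclopropyl group, C6 is double-bonded to C3, and C7 is double-bonded to O1. So N2-Si5 forms and O1-Si5 breaks in the same step. C6-C3 rises to a double bond and C7-O1 rises to a double bond. N2-C6 drops to a single bond and C3-C7 drops to a single bond.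

The forecaster pictured a cyclic array of O1, C7, C3, C6, N2 and Si5, with five-coordinate silicon holding O1 and N2 at once. It reasoned that the reactant already placed O1 and N2 on the same side of the chain, and that conformational cost would stay small. The forecaster argued that the silicon-oxygen bond being lost was stronger than the silicon-nitrogen bond being made. It expected the push-pull conjugation of the product to fall short of repaying that loss, so the step should be uphill. An uphill shift should have its transition state displaced toward the product, with the forming bond already fairly short and the breaking bond well extended. The forecaster judged that silicon would accept a hypervalent arrangement cheaply, but that silicon's long bonds in the cyclic array and the in-plane approach would add to the barrier. It concluded that the forming N2-Si5 bond would be slightly longer than the breaking O1-Si5 bond, and that the overall position would be late.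

Now to the computed path. The optimised saddle point carries a single imaginary frequency of 114i cm-1.

The bond that breaks starts from an O1-Si5 distance of 1.72 Å at the reactant end of the path and comes to an O1-Si5 distance of 1.85 Å at the transition state. The forecast of 2.00 Å for O1-Si5 was 0.15 Å too long, which counts as a hit.

The bond that forms ends at an N2-Si5 distance of 1.83 Å at the product end of the path, and the saddle point has an N2-Si5 distance of 2.08 Å at the transition state. The forecast of 2.05 Å for N2-Si5 was 0.03 Å too short, which counts as a hit.

Now the height of the step: what follows is electronic energy at ωB97M-V/def2-TZVP on geometries from B3LYP-D3(BJ)/def2-SVP in the gas phase wherever nothing else is named, with each barrier counted from the minimum at the reactant end of the path.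

The medium is one thing to check.

Going from the gas phase to the SMD (solvation model based on density) continuum model of acetonitrile at B3LYP-D3(BJ)/def2-SVP, in electronic energy, raises the barrier, counted from the reactant at its lowest located minimum, by 1.2 kcal/mol.

Going from the gas phase to the SMD (solvation model based on density) continuum model of toluene at B3LYP-D3(BJ)/def2-SVP, in electronic energy, moves the barrier, counted from the reactant at its lowest located minimum, by 0.6 kcal/mol, which counts as about the same.

Then the functionals, one beside the other: with the saddle point and the minima on both sides kept as optimised at B3LYP-D3(BJ)/def2-SVP, the barrier in electronic energy above the minimum at the reactant end of the path in the gas phase comes to 3.8 kcal/mol at B3LYP-D3(BJ)/def2-SVP, 4.4 kcal/mol at M06-2X/def2-TZVP, 1.7 kcal/mol at PBE0-D3(BJ)/def2-SVP, 4.4 kcal/mol at ωB97X-D/def2-TZVP and 3.5 kcal/mol at ωB97M-V/def2-TZVP. The blind forecast of 26.0 kcal/mol for the barrier in electronic energy above the minimum at the reactant end of the path at ωB97M-V/def2-TZVP//B3LYP-D3(BJ)/def2-SVP in the gas phase was 22.5 kcal/mol too high.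

Next, the electrons and the bonds at the saddle point. Bond orders are Wiberg bond orders in the IAO basis and charges are IAO charges, at B3LYP-D3(BJ)/def2-SVP.

O1 shows a charge of -0.53 e on O1 at the reactant end of the path, and then a charge of -0.48 e on O1 at the transition state. Si5 shows a charge of 1.14 e on Si5 at the reactant end of the path, and then a charge of 1.09 e on Si5 at the transition state.

Around the chain, the saddle point has a C6-C3 bond order of 1.27 and a C3-C7 bond order of 1.49. The two bonds at the heteroatoms carry a C7-O1 bond order of 1.33 and an N2-C6 bond order of 1.60. On silicon itself there is an N2-Si5 bond order of 0.46 and an O1-Si5 bond order of 0.51.

Now the progress of the two silicon bonds. N2-Si5 stands at 56% of its change in bond order, and O1-Si5 stands at 32% of its change in bond order. At the transition state, N2-Si5 is further along than O1-Si5. The two forming and breaking bonds have made 44% of their change in bond order on average at the transition state. The saddle point comes with a synchronicity of 0.72 at the transition state. In the motion over the saddle, of the stretching of the two forming and breaking bonds in the imaginary mode, N2-Si5 makes up 68%.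

Position on the path: the blind forecast that the transition state would be late does not hold: the transition state is central.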